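Student: What does the saddle point of this step look like, and how high is its barrier: `[H]/N=[C:8](\N)[CH:5](C(N)C=C)[NH2:4]>>C=CC(N)[C-:5]=[NH2+:4].[H]/N=[CH:8]\N`?

Tutor: Start with what the forecaster could see, and what it could not. The forecaster saw the structures, the bonds that change and what was asked. It saw no number of the calculation. So let us read the drawing as it did. In the reactant, C5 carries N4, H5, C8 and a carbon bearing an amino group and a vinyl group. C8 is joined to two nitrogens, one of them by a double bond. Reading across the arrow, C8-H5 forms, C5-H5 breaks and C5-C8 breaks. C5-N4 rises to a double bond as drawn. The two fragments on the right are `C=CC(N)[C-:5]=[NH2+:4]`, with a formal negative charge on C5 and a formal positive charge on N4, and `[H]/N=C\N`.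

The forecaster pictured the step as the reverse of a carbene insertion into a carbon-hydrogen bond. It pictured H5 bridging C5 and C8 as the carbon-carbon bond lengthened. The forecaster reasoned that such insertions should run easily, so the reverse should cost about the full reaction energy plus a small extra. The forecaster thought the amino group on C5 would ease the cost, but it judged that the trade of bonds would remain costly. The forecaster concluded that the saddle point should be late, with the look of the products. It expected C5-C8 to be largely broken, and it expected C5-H5 to be stretched beyond a normal bond.

Now for what the calculation gives. To begin with the energies, energies are given in electronic energy at ωB97M-V/def2-TZVP//B3LYP-D3(BJ)/def2-SVP in the gas phase, unless something else is named, and a barrier is counted from the minimum at the reactant end of the path. The fragmentation comes with a 50.8 kcal/mol reaction energy in electronic energy between the minima at the two ends of the path at ωB97M-V/def2-TZVP//B3LYP-D3(BJ)/def2-SVP in the gas phase. For the climb to the saddle point, the calculation gives a barrier in electronic energy above the minimum at the reactant end of the path at ωB97M-V/def2-TZVP//B3LYP-D3(BJ)/def2-SVP in the gas phase that comes to 79.6 kcal/mol. The blind forecast of 68.0 kcal/mol for the barrier in electronic energy above the minimum at the reactant end of the path at ωB97M-V/def2-TZVP//B3LYP-D3(BJ)/def2-SVP in the gas phase came out 11.6 kcal/mol too low.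

Turn to the geometry, beginning with the carbon-carbon bond. The reactant has C5-C8 measuring 1.54 Å at the reactant end of the path, and the saddle point has C5-C8 measuring 2.30 Å at the transition state. The forecast of 2.05 Å for C5-C8 came out 0.25 Å too short.

Next comes the migrating hydrogen. The optimised structures have C5-H5 measuring 1.11 Å at the reactant end of the path and then C5-H5 measuring 1.20 Å at the transition state. The forecast of 1.45 Å for C5-H5 came out 0.25 Å too long.

On the other side of H5, the saddle point has C8-H5 measuring 1.48 Å, and the path ends with C8-H5 measuring 1.10 Å at the product end of the path.

How far has each bond come? For that question we use bond orders and charges, and the charges are IAO charges and the bond orders are of Wiberg's kind, in the IAO basis, at B3LYP-D3(BJ)/def2-SVP. The saddle point carries a C5-C8 bond order of 0.39 at the transition state, a C5-H5 bond order of 0.63 and a C8-H5 bond order of 0.28. Between the carbon and the nitrogen stands a C5-N4 bond order of 1.36. The reactant has -0.01 e on C5 at the reactant end of the path, and the saddle point has -0.11 e on C5 at the transition state. On the other carbon, the reactant has 0.24 e on C8 at the reactant end of the path, and the saddle point has 0.14 e on C8 at the transition state.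

Now the progress of each bond. C5-C8 has made 59% of its change in bond order, and C5-H5 has made 31% of its change in bond order. C8-H5 has made 31% of its change in bond order. The three forming and breaking bonds have made 40% of their change in bond order on average. The step has a synchronicity of 0.77 at the transition state, and along the path the bonds change in one stage. The blind forecast that the transition state would be late does not hold: the saddle point is central.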